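A: In `C[N+:1](C)([CH2:7][CH:3]=[CH2:4])[CH-:5][c:8]1cc(F)cc(F)c1>>C[N:1](C)[C@H:5]([CH2:4][CH:3]=[CH2:7])[c:8]1cc(F)cc(F)c1` the bond C4-C5 has to be made and the bond C7-N1 has to be broken.

B: What happens to the rest of the allyl unit?

A: C3-C7 rises to a double bond and C4-C3 drops to a single bond. N1 keeps its two methyl groups, and C5 keeps the difluorophenyl ring at C8. In the reactant N1 bears the positive charge and C5 the negative one; the product carries neither.

B: What class of step is that?

A: As drawn, from left to right, this step is a [2,3]-sigmatropic rearrangement of an allylic sulfonium or ammonium ylide.

B: Where do the structures come from?

A: The saddle point and the minima on both sides were optimised at B3LYP-D3(BJ)/def2-SVP. Every other level is a single point on those structures.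

B: Then two questions are open. How high is the barrier of this step, and how far does that number differ from level to level?

A: For the energies, the level here is B3LYP-D3(BJ)/def2-SVP in the gas phase and the kind of energy electronic energy, save where another is named; a barrier is measured from the reactant at its lowest located minimum. The calculation finds a barrier of 1.3 kcal/mol at B3LYP-D3(BJ)/def2-SVP in the gas phase, in electronic energy, above the reactant at its lowest located minimum.

B: And the single points, one by one?

A: The first comes to a barrier of 1.1 kcal/mol at B3LYP/def2-SVP//B3LYP-D3(BJ)/def2-SVP in the gas phase, in electronic energy, above the reactant at its lowest located minimum. The second gives a barrier of 5.4 kcal/mol at M06-2X/6-311+G(d,p)//B3LYP-D3(BJ)/def2-SVP in the gas phase, in electronic energy, above the reactant at its lowest located minimum. The third stands at a barrier of 5.0 kcal/mol at ωB97X-D/def2-TZVP//B3LYP-D3(BJ)/def2-SVP in the gas phase, in electronic energy, above the reactant at its lowest located minimum.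

B: Now the whole step, from the ylide to the amine. What energy separates the two ends?

A: The optimised structures give a -51.3 kcal/mol reaction energy at B3LYP-D3(BJ)/def2-SVP in the gas phase, in electronic energy, between the reactant and the product, each at its lowest located minimum. The single points on them give a -53.4 kcal/mol reaction energy at B3LYP/def2-SVP//B3LYP-D3(BJ)/def2-SVP in the gas phase, in electronic energy, between the reactant and the product, each at its lowest located minimum, a -50.9 kcal/mol reaction energy at M06-2X/6-311+G(d,p)//B3LYP-D3(BJ)/def2-SVP in the gas phase, in electronic energy, between the reactant and the product, each at its lowest located minimum and a -53.9 kcal/mol reaction energy at ωB97X-D/def2-TZVP//B3LYP-D3(BJ)/def2-SVP in the gas phase, in electronic energy, between the reactant and the product, each at its lowest located minimum.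

B: Back to the barrier. What does the dispersion term do to it?

A: At B3LYP-D3(BJ)/def2-SVP, in electronic energy, the D3(BJ) dispersion term moves the barrier, counted from the reactant at its lowest located minimum, by 0.2 kcal/mol, which counts as about the same.

B: And the next level, set against the one that gave the geometry?

A: From B3LYP-D3(BJ)/def2-SVP to M06-2X/6-311+G(d,p)//B3LYP-D3(BJ)/def2-SVP the barrier, counted from the reactant at its lowest located minimum, rises by 4.1 kcal/mol; both barriers are in electronic energy in the gas phase.

B: And the remaining level, on the same terms?

A: From B3LYP-D3(BJ)/def2-SVP to ωB97X-D/def2-TZVP//B3LYP-D3(BJ)/def2-SVP the barrier, counted from the reactant at its lowest located minimum, rises by 3.7 kcal/mol; both barriers are in electronic energy in the gas phase.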